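The bonds to be made and broken carry their atom labels in the reaction as drawn, `CO[CH:1]=[C:3]=O.C1[CH:4]=[CH:2]1>>CO[C@H:1]1[C:3](=O)[C@@H:4]2C[C@H:2]12`. The step drawn here, read from left to right, is a [2+2] cycloaddition of a ketene with an alkene to a cyclobutanone. The ketene, `CO[CH:1]=[C:3]=O`, is methoxyketene: C3 stands between two double bonds, one to C1 and one to the carbonyl oxygen, and bears nothing else. C1 carries a hydrogen and the methoxy group, bound through its oxygen. The alkene, `C1[CH:4]=[CH:2]1`, is cyclopropene, a three-membered ring of C4, C2 and a methylene carbon. C4 and C2 each carry one hydrogen, and the double bond between them lies inside that ring, with the methylene carbon joined to both. Two bonds form between the molecules. C1-C2 forms between the methoxy-bearing carbon of the ketene and one alkene carbon, and C3-C4 forms between the carbonyl carbon and the other alkene carbon. No bond breaks outright. C1-C3 drops to a single bond, and C4-C2 drops to a single bond, while C3 keeps its double bond to oxygen. The product, `CO[C@H:1]1[C:3](=O)[C@@H:4]2C[C@@H:2]21`, holds a new four-membered ring of C1, C3, C4 and C2, with C3 as its ketone carbon, and this ring shares the C4-C2 edge with the three-membered ring. C1 retains its methoxy group and hydrogen, while C2 and C4 each retain a hydrogen and the link to the methylene carbon. C1, C2 and C4 are drawn as stereocentres. On geometries from B3LYP-D3(BJ)/def2-SVP throughout: electronic energies in the gas phase, with barriers from the separated molecules. The barrier of this step: 9.3 kcal/mol at M06-2X/def2-TZVP; 9.6 kcal/mol at ωB97M-V/def2-TZVP; the move, +0.3 kcal/mol. Its class, 87 steps computed alike, has a median of +0.1 kcal/mol for that change, with eight of ten from -0.5 kcal/mol to +0.5 kcal/mol: this step lies inside that span. Between M06-2X/def2-TZVP and ωB97M-V/def2-TZVP the class's median move is small, +0.1 kcal/mol: on a next step of this class computed alike it is the allowance that counts: 0.6 kcal/mol around the barrier at M06-2X/def2-TZVP with the median added, as in eight of ten or more of these steps. This step's own sum, 9.4 kcal/mol, misses its barrier at ωB97M-V/def2-TZVP by 0.2 kcal/mol: within the allowance; without the median added the miss is 0.3 kcal/mol; this step is itself among the 87 steps counted.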